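I start with the drawing: `c1csc([C:6]#[N+:1][O-:8])c1.C[C:9](C1CC1)=[S:5]>>C[C@@:9]1(C2CC2)[O:8][N:1]=[C:6](c2cccs2)[S:5]1`. C6 carries the thiophene ring and sits between that ring and N1. N1 carries the formal plus charge and O8 the formal minus charge. C9 carries a methyl group and a cyclopropyl group, and S5 is double-bonded to it. Neither C6 nor C9 bears a hydrogen.

As drawn, from left to right, this step is a 1,3-dipolar cycloaddition of a nitrile oxide to a thiocarbonyl group.

Partner A is `[O-:8][N+:1]#[C:6]c1cccs1`, which bears N1, C6 and O8, and partner B is `C[C:9](=[S:5])C1CC1`, which bears S5 and C9.

Now I count what changes. Two bonds form: C6-S5 and O8-C9. C6-N1 drops to a double bond. S5-C9 drops to a single bond. O8, N1, C6, S5 and C9 end up in one new ring, with the methyl and cyclopropyl groups on C9 and the thiophene ring on C6. That settles the bookkeeping. The questions stay open. How long are the new bonds at the saddle point? How far has each come? Which partner gives electrons?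

I take the lengths now. The saddle point shows C6-S5 at 2.44 Å and O8-C9 at 2.31 Å at the transition state. The finished ring has a C6-S5 distance of 1.78 Å at the product end of the path and an O8-C9 distance of 1.44 Å.

Next I turn to bond orders: by bond order is meant the Wiberg bond order in the IAO basis, by charge the IAO charge, at B3LYP-D3(BJ)/def2-SVP. The forming bonds stand at a C6-S5 bond order of 0.28 at the transition state and an O8-C9 bond order of 0.21. Among the old bonds I find a C6-N1 bond order of 2.07, an S5-C9 bond order of 1.53 and an O8-N1 bond order of 1.39. C6-S5 has made 28% of its change in bond order, and O8-C9 has made 23% of its change in bond order. On average the two forming bonds stand at 26% of their change in bond order. This is an early transition state, and along the path the bonds change in one stage.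

Now the electrons. Which partner gives them? The saddle point carries a net charge of -0.01 e on partner A at the transition state and a net charge of 0.01 e on partner B at the transition state. I check the frontier orbitals as well, and the gap from the HOMO of partner B to the LUMO of partner A at B3LYP-D3(BJ)/def2-SVP, 4.1 eV, is smaller than the gap from the HOMO of partner A to the LUMO of partner B at B3LYP-D3(BJ)/def2-SVP, 4.5 eV.

Energies come next, and I fix the convention once: unless the sentence names something else, read every energy as enthalpy at ωB97M-V/def2-TZVP on geometries from B3LYP-D3(BJ)/def2-SVP in the gas phase and every barrier as measured from the separated molecules. What does it cost to bend each partner into shape? The electronic distortion energy of partner B at B3LYP-D3(BJ)/def2-SVP in the gas phase, 3.1 kcal/mol, is smaller than that of partner A, 15.0 kcal/mol. Once bent, the partners meet, and I note an electronic interaction energy of -16.7 kcal/mol between the two distorted partners at the transition state at B3LYP-D3(BJ)/def2-SVP in the gas phase. How high is the barrier, then? The calculation gives a barrier that comes to 5.1 kcal/mol above the separated molecules, in enthalpy at ωB97M-V/def2-TZVP//B3LYP-D3(BJ)/def2-SVP in the gas phase. Where does the step end? In the calculation, it ends with a -43.7 kcal/mol reaction energy between the separate, relaxed molecules of the two sides, in enthalpy at ωB97M-V/def2-TZVP//B3LYP-D3(BJ)/def2-SVP in the gas phase.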